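On seeing `CC1=C(O)CN(C)C1=O` beside `CC(=C=O)C1(O)CN1C`, the forecaster thought of a shift of the ring nitrogen from one carbon to another within the same molecule. The labelled equation is `C[C:9]1=[C:3](O)C[N:8](C)[C:5]1=[O:2]>>C[C:9](=[C:5]=[O:2])[C:3]1(O)C[N:8]1C`. In the reactant N8 belongs to a five-membered ring, where it is bonded to the carbonyl carbon C5. C5 is bonded to C9, which bears a methyl group, and C9 is joined by a double bond to C3, which bears the hydroxyl group. In the product N8-C3 forms and N8-C5 breaks. N8, C3 and the methylene carbon between them then make up a three-membered ring, while C5 stands outside any ring, between C9 and O2. The atoms N8, C3, C9 and C5 are the four that change their bonding, and they form a ring of four atoms at the transition state.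

The forecaster reasoned that the reactant would give up the stabilisation of its amide unit. It reasoned that the conjugation of the double bond with the carbonyl group would be given up as well. The forecaster judged the product to be high in energy, with a three-membered ring on one side and a cumulated carbonyl unit on the other. In the forecaster's view the methyl group on C9 and the hydroxyl group on C3 would offer scant help. The forecaster concluded that the step should cost energy overall and that the barrier should be raised accordingly. The forecaster inferred that a transition state for such a rearrangement should lie toward the product side. The new bond from N8 to C3 was expected to be already contracted there, while the old bond from N8 to C5 was expected to be stretched but still present.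

The geometry of the saddle point comes next. The calculation gives lengths of 1.75 Å for N8-C3 and 1.74 Å for N8-C5 at the transition state. For reference, the calculation places N8-C5 measuring 1.39 Å at the reactant end of the path and N8-C3 measuring 1.45 Å at the product end of the path. A word on the electronic measures: the charges are IAO charges and the bond orders are of Wiberg's kind, in the IAO basis. The calculation finds a bond order of 0.57 for N8-C3 at the transition state and a bond order of 0.57 for N8-C5. Around the rest of the four-membered array it gives a bond order of 1.06 for C3-C9, a bond order of 1.43 for C5-C9 and a bond order of 1.78 for C5-O2. On the course of the path, along the path the bonds change in one stage, and along the path N8-C3 and N8-C5 change together. By the calculation, the two forming and breaking bonds have made 55% of their change in bond order on average at the transition state.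

The energies need a convention: unless something else is named, an energy here is an electronic energy at B3LYP-D3(BJ)/def2-SVP in the gas phase, and a barrier is counted from the minimum at the reactant end of the path. The calculation gives a reaction energy of 58.4 kcal/mol in electronic energy between the minima at the two ends of the path at B3LYP-D3(BJ)/def2-SVP in the gas phase. For the climb to the saddle point, on this one geometry the barrier in electronic energy above the minimum at the reactant end of the path in the gas phase comes to 76.3 kcal/mol at M06-2X/def2-TZVP, 75.9 kcal/mol at ωB97M-V/def2-TZVP and 76.6 kcal/mol at B3LYP-D3(BJ)/def2-SVP.

The verdicts can now be set out item by item. On the height of the barrier: the blind forecast of 55.0 kcal/mol for the barrier in electronic energy above the minimum at the reactant end of the path at B3LYP-D3(BJ)/def2-SVP in the gas phase came out 21.6 kcal/mol too low. On the place of the saddle point along the path: the blind forecast that the transition state would be late does not hold: the saddle point is central. On the forming bond: the blind forecast of 1.78 Å for N8-C3 at the transition state came out 0.03 Å too long, which counts as a hit. On the breaking bond: the forecast of 2.05 Å for N8-C5 came out 0.31 Å too long.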